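The azide `Fc1c(F)c(F)c([N:5]=[N+:7]=[N-:8])c(F)c1F` bears a pentafluorophenyl group on N5, and both ring carbons next to the carbon bonded to N5 carry fluorine. The alkyne `C[C:9]#[C:6]Br` bears a methyl group on C9 and a bromine atom on C6. The product is `C[c:9]1[n:5](-c2c(F)c(F)c(F)c(F)c2F)[n:7][n:8][c:6]1Br`. The step drawn here, read from left to right, is a 1,3-dipolar cycloaddition of an azide to an alkyne. The azide chain runs N5, N7, N8, with a formal positive charge on the central atom N7 and a formal negative charge on the end atom N8. Neither N7 nor N8 bears a substituent. The alkyne contributes the two carbons of its triple bond, C9 and C6. Two bonds form: N5-C9 joins the aryl-bearing nitrogen to the methyl-bearing carbon, and N8-C6 joins the unsubstituted end nitrogen to the bromine-bearing carbon. These two new bonds close a five-membered ring of three nitrogens and two carbons, in the sequence N5, N7, N8, C6, C9. C9-C6, a triple bond in the alkyne, is a ring bond in the product, and N7-N8 is a ring bond there as well. In the product N5 is bonded to three atoms: N7, C9 and the aryl carbon. The formal charges of the azide are absent from the drawn product. Every barrier here is an electronic energy at B3LYP-D3(BJ)/def2-SVP; every barrier is taken from the separated molecules; the structures are the gas-phase ones throughout, and a solvent model is laid on them in single-point calculations. The barrier of this step is 14.1 kcal/mol in the gas phase, 14.8 kcal/mol in a conductor-like polarizable continuum model of toluene: a change of +0.7 kcal/mol. Among the steps counted for the class, 486 in all, a median shift of +1.1 kcal/mol is found, and a span of +0.6 kcal/mol to +1.7 kcal/mol for eight of ten; this step, itself counted, lies within that span. When a further step of the class is taken up, the barrier in the conductor-like model of toluene is estimated as the one in the gas phase plus 1.1 kcal/mol; that estimate has a margin of 0.6 kcal/mol (so far does the span reach from its median); the margin is as wide as the shift scatters in the class and says nothing of a model's accuracy; at 0.6 kcal/mol the margin is over half of the median's 1.1 kcal/mol: the rule says which way the barrier shifts rather than how far. On the present step 14.1 kcal/mol plus 1.1 kcal/mol comes out at 15.2 kcal/mol; computed in the conductor-like model of toluene, the barrier is 14.8 kcal/mol, and that leaves 0.4 kcal/mol, inside the margin; without the 1.1 kcal/mol of the rule the gap is 0.7 kcal/mol.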